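Which groups sit on or next to the reacting atoms in `N#CC[N:2]=[N+:5]=[N-:1].C/[CH:7]=[CH:8]/[N+](=O)[O-]>>C[C@H:7]1[N:1]=[N:5][N:2](CC#N)[C@@H:8]1[N+](=O)[O-]`? On the azide `N#CC[N:2]=[N+:5]=[N-:1]`, N2 carries a methylene group, and that methylene carries a cyano group. N5 is the middle nitrogen, with a formal positive charge. N1 is the terminal nitrogen, with a formal negative charge and no substituent. On the alkene `C/[CH:7]=[CH:8]/[N+](=O)[O-]`, C7 carries a methyl group and one hydrogen, and C8 carries a nitro group and one hydrogen. The methyl and nitro groups are drawn trans across the C7-C8 double bond.

What kind of step joins these two molecules? As drawn, from left to right, this step is a 1,3-dipolar cycloaddition of an azide to an alkene.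

Which new bonds does the product `C[C@H:7]1[N:1]=[N:5][N:2](CC#N)[C@@H:8]1[N+](=O)[O-]` hold? Two bonds form. N2-C8 forms between the substituted end of the azide and the carbon with the nitro group. N1-C7 forms between the terminal nitrogen and the carbon with the methyl group.

What becomes of the bonds already there? N2-N5 drops to a single bond. C8-C7 drops to a single bond. N5-N1 is drawn as a double bond in both the azide and the product. No atom leaves: every atom of the two molecules stands in the product.

What does the product look like? It holds a ring of five atoms, running from C7 through N1, N5, N2 and C8 and back to C7. The formal charges on N5 and N1 are gone, and the nitro group keeps the pair of formal charges it had. Around the ring, C7 keeps its methyl group, C8 its nitro group, and N2 its methylene group with the cyano group. The substituents on N2 and C8 stand on neighbouring ring atoms, while N1 and N5 carry no substituent. C7 and C8 are both stereocentres as drawn.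

What do the reacting atoms form on the way there? At the saddle point, N1, N5, N2, C8 and C7 form a ring of five atoms.

At B3LYP-D3(BJ)/def2-SVP in the gas phase: electronic energies, counted from the complex of the two partners; a bond's progress is the share made of its change in Wiberg bond order between the path's two ends.

22.3 kcal/mol is the barrier, -20.5 kcal/mol the reaction energy.

The saddle point has N2-C8 at 2.12 Å (bond order 0.34) and N1-C7 at 2.03 Å (bond order 0.42).

At the saddle point the two forming bonds have come 38% of their way on the mean; its class, 434 steps computed alike, has a median of 35%, with eight of ten from 26% to 39%: this step lies at the upper edge of that span, within a point of its end.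

Up to a reaction energy of -21.0 kcal/mol, their median, these steps make up the more downhill half, with saddle points at a median of 34%; the other half at 37%: in this class the bonds have come less far at the saddle points of the more downhill steps; this step is of the less downhill half.

Three classes, computed alike and ordered by their median reaction energies, each with that median and, behind it, the median of how far the bonds have come at its saddle points: 223 steps of the kind a 1,3-dipolar cycloaddition of a nitrone to an alkyne: -43.3 kcal/mol, 31%; this step's own class, 434 steps: -21.0 kcal/mol, 35%; 71 steps of the kind a 1,3-dipolar cycloaddition of nitrous oxide to an alkene: +0.9 kcal/mol, 42%.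

In this step's class the bonds have come within 9 points of the class's median in eight of ten or more of the steps: so much to allow for on a next step of the class; less far the more downhill that next step is. At the more reliable ωB97M-V/def2-TZVP the median reaction energy for the 1,3-dipolar cycloaddition of nitrous oxide to an alkene would be about -5 kcal/mol in place of +0.9 kcal/mol, so over half of the steps counted for it are downhill, not uphill.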